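`CC[C:1]#[N+:7][CH2-:2].C[C:4]#[C:3]Br`

Two bonds have to be made in this cycloaddition, C1-C3 and C2-C4, and none has to be broken outright. The partners are `CC[C:1]#[N+:7][CH2-:2]`, in which the nitrogen N7 carries a formal positive charge and the methylene carbon C2 a formal negative one, and the bromoalkyne `C[C:4]#[C:3]Br`, whose carbon C3 bears the bromine and whose carbon C4 bears a methyl group. The whole change reads `CC[C:1]#[N+:7][CH2-:2].C[C:4]#[C:3]Br>>CC[C:1]1=[N:7][CH2:2][C:4](C)=[C:3]1Br`. In the product `CC[C:1]1=[N:7][CH2:2][C:4](C)=[C:3]1Br` the atoms C1, N7, C2, C4 and C3 make up a five-membered ring. As drawn, the triple bond C3-C4 drops to a double bond, and the link from N7 to C1 is drawn as a double bond in the ring. The ethyl group stays on C1 throughout.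

The drawn structures leave several things open. Where on the path does the transition state lie, and how high is it? How long are the two new bonds there? Does the ring close in a single passage, or does the path pause on the way? These questions are taken in turn, moving from the reactant end to the product end.

Two conventions come in front of the numbers. For the energies, energies are given in electronic energy at B3LYP-D3(BJ)/def2-SVP in the gas phase, unless something else is named, and a barrier is counted from the complex of the two partners. For the electronic descriptors, the charges are IAO charges and the bond orders are of Wiberg's kind, in the IAO basis.

The place to look at is the top of the energy profile, and in particular the two gaps across which carbon meets carbon. In the calculation, the transition state lies at 24% of the stretch of the path in which the bonds change. The computed path has it that at 24% of the stretch of the path in which the bonds change the electronic energy at B3LYP-D3(BJ)/def2-SVP in the gas phase is 11.8 kcal/mol above the complex of the two partners, with C1-C3 at 2.41 Å (bond order 0.19), C2-C4 at 2.73 Å (0.15). On the position of this saddle point, judged by how far the bond changes have come, the transition state is early. On the balance between the two new bonds, at the transition state, C1-C3 and C2-C4 are about equally far along.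

The height of this point is the quantity of chief interest for a review of the case. The geometry level yields a barrier in electronic energy above the complex of the two partners at B3LYP-D3(BJ)/def2-SVP in the gas phase that comes to 11.8 kcal/mol. A single-point evaluation on the same geometry returns a barrier in electronic energy above the complex of the two partners at ωB97M-V/def2-TZVP//B3LYP-D3(BJ)/def2-SVP in the gas phase that comes to 13.5 kcal/mol.

Beyond the saddle point, the matter to settle is whether any resting place interrupts the ring closure. On that, the path runs in one stage. What remains to inspect is a point on the product side of the profile, where the same two carbon-carbon distances and their bond orders can be read again alongside the energy. There, at 76% of the stretch of the path in which the bonds change the electronic energy at B3LYP-D3(BJ)/def2-SVP in the gas phase is 35.0 kcal/mol below the complex of the two partners, with C1-C3 at 1.79 Å (bond order 0.85), C2-C4 at 2.00 Å (0.76).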